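A: Start from the drawing, `COC(=O)C[C:3](=[CH2:9])[CH2:6][O:1][C:2](OC)=[CH2:7]`. O1 links the allyl methylene C6 to C2, and C2 carries a methoxy group and the terminal methylene C7. C3 bears the methylene C9 and a side chain, a methylene with a methyl ester on it.

B: Which bonds have to change to reach `COC(=O)C[C:3]([CH2:9][CH2:7][C:2](OC)=[O:1])=[CH2:6]`?

A: C7-C9 forms and O1-C6 breaks. C2-O1 rises to a double bond, and so does C6-C3. C7-C2 drops to a single bond, and C3-C9 drops to a single bond as well. The reacting atoms form a ring of six atoms at the transition state, and its shape is a boat.

B: What would one say about the height of the climb from the structures alone?

A: The forecaster reasoned that the methoxy group on C2 feeds into the growing carbonyl group and eases the step. It thought that the side chain on C3 matters little electronically. The forecaster argued that the boat eclipses the two fragments, so it expected the climb to lie above that of a chair.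

B: And the energy of the reaction as a whole?

A: The forecaster expected a strong release of energy, because it judged the ester carbonyl bond to be much stronger than the double bond given up at C2. It thought that the allyl double bond would merely move.

B: Before any energy, fix the convention.

A: For what comes next, the level is ωB97M-V/def2-TZVP//B3LYP-D3(BJ)/def2-SVP in the gas phase and the energies are given in electronic energy, unless something else is named; a barrier is counted from the reactant at its lowest located minimum. At the boat saddle point the calculation gives a barrier of 27.9 kcal/mol in electronic energy above the reactant at its lowest located minimum at ωB97M-V/def2-TZVP//B3LYP-D3(BJ)/def2-SVP in the gas phase.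

B: Then the verdict on the climb?

A: The blind forecast of 30.0 kcal/mol for the barrier in electronic energy above the reactant at its lowest located minimum at ωB97M-V/def2-TZVP//B3LYP-D3(BJ)/def2-SVP in the gas phase was 2.1 kcal/mol too high.

B: How does the product side come out?

A: The two sides are separated by a -36.8 kcal/mol reaction energy in electronic energy between the separate, relaxed molecules of the two sides at ωB97M-V/def2-TZVP//B3LYP-D3(BJ)/def2-SVP in the gas phase. On that quantity, the blind forecast of -26.0 kcal/mol for the reaction energy in electronic energy between the separate, relaxed molecules of the two sides at ωB97M-V/def2-TZVP//B3LYP-D3(BJ)/def2-SVP in the gas phase was 10.8 kcal/mol too high.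

B: From where else can the same saddle point be counted?

A: From the end of the path itself, where one finds a barrier of 27.9 kcal/mol in electronic energy above the minimum at the reactant end of the path at ωB97M-V/def2-TZVP//B3LYP-D3(BJ)/def2-SVP in the gas phase.

B: What do other levels make of the same geometries?

A: Side by side, with the saddle point and the minima on both sides kept as optimised at B3LYP-D3(BJ)/def2-SVP, the barrier in electronic energy above the reactant at its lowest located minimum in the gas phase comes to 23.0 kcal/mol at B3LYP-D3(BJ)/def2-SVP, 28.0 kcal/mol at M06-2X/6-311+G(d,p), 26.9 kcal/mol at ωB97X-D/6-311+G(d,p) and 27.9 kcal/mol at ωB97M-V/def2-TZVP. Taken against the geometry's own level, going from B3LYP-D3(BJ)/def2-SVP to M06-2X/6-311+G(d,p)//B3LYP-D3(BJ)/def2-SVP, in electronic energy in the gas phase, raises the barrier, counted from the reactant at its lowest located minimum, by 5.0 kcal/mol. Likewise, going from B3LYP-D3(BJ)/def2-SVP to ωB97X-D/6-311+G(d,p)//B3LYP-D3(BJ)/def2-SVP, in electronic energy in the gas phase, raises the barrier, counted from the reactant at its lowest located minimum, by 4.0 kcal/mol.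

B: What does a continuum around the molecule do?

A: For acetonitrile, going from the gas phase to the SMD (solvation model based on density) continuum model of acetonitrile at B3LYP-D3(BJ)/def2-SVP, in electronic energy, moves the barrier, counted from the reactant at its lowest located minimum, by 0.2 kcal/mol, which counts as about the same. For toluene, going from the gas phase to the SMD (solvation model based on density) continuum model of toluene at B3LYP-D3(BJ)/def2-SVP, in electronic energy, moves the barrier, counted from the reactant at its lowest located minimum, by 0.3 kcal/mol, which counts as about the same.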